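`CC(=O)OC[C:3](=[O:10])[CH:2]=[C:9]=[O:1].[CH:5]#[CH:6]>>CC(=O)OC[c:3]1[o:10][cH:5][cH:6][c:9](=[O:1])[cH:2]1`

`Clc1ccccc1[C:3]([CH:2]=[C:9]=[O:1])=[O:10].[CH:5]#[CH:6]>>Clc1ccccc1-[c:3]1[cH:2][c:9](=[O:1])[cH:6][cH:5][o:10]1`

The two reactions shown share their class: either one, taken from left to right as drawn, is a [4+2] cycloaddition of an alpha-oxoketene with an alkyne to a 4H-pyran-4-one.

Both the acetoxymethyl member and the 2-chlorophenyl member use the same reacting chain, O1, C9, C2, C3, O10, and the same partner, acetylene, with its carbons C5 and C6. The left-hand side of each reaction holds two separate molecules: the oxoketene with its group on C3, and acetylene. The right-hand side holds one molecule, a six-membered ring with one oxygen in it and a carbonyl group on it. That ring runs O10, C5, C6, C9, C2, C3 and back to O10. For both members, two bonds form: O10-C5 and C9-C6. No pair of atoms bonded on the left-hand side ends up unbonded on the right. O10-C3 and C2-C9 each drop to a single bond, C3-C2 rises to a double bond, and the triple bond C5-C6 drops to a double bond. The one group changed is the group on C3, and C3 is itself an atom whose bonds change. In the acetoxymethyl member, a methylene carbon links the ester group to C3 on each side. In the 2-chlorophenyl member, a benzene ring carbon is bonded to C3 on each side, with the chlorine on the neighbouring ring carbon.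

Neither kind of energy has structures of its own: structures and harmonic frequencies are those of B3LYP-D3(BJ)/def2-SVP; what is compared throughout is the reaction energy at B3LYP-D3(BJ)/def2-SVP in the gas phase; reaction energies are ranked with their signs, the more negative being the lower, and not ranked at 1.0 kcal/mol or less apart; either member's reaction energy is a difference between the separate, relaxed molecules of the two sides: right-hand side less left-hand side; the conditions behind a free energy are an ideal gas at 1 atm for each molecule, and 298.15 K; two molecules end as one in both reactions: translation and rotation are given up for vibration, a loss of entropy that the free energy counts and the electronic energy does not. The acetoxymethyl member's reaction energy in electronic energy amounts to -61.4 kcal/mol, the 2-chlorophenyl member's to -64.1 kcal/mol; the difference comes to 2.7 kcal/mol, and the lower value belongs to the 2-chlorophenyl member. The reaction energies in free energy are -44.1 kcal/mol (the acetoxymethyl member) and -46.5 kcal/mol (the 2-chlorophenyl member); the two differ by 2.4 kcal/mol, with the 2-chlorophenyl member the lower. The difference, the 2-chlorophenyl member's reaction energy less the acetoxymethyl member's, is what a formal exchange would cost or give: the 2-chlorophenyl member's reaction forwards together with the acetoxymethyl member's backwards. From electronic energy to free energy, +17.3 kcal/mol is the shift of the acetoxymethyl member's reaction energy and +17.6 kcal/mol that of the 2-chlorophenyl member's; the difference was -2.7 kcal/mol and becomes -2.4 kcal/mol: a change of 0.3 kcal/mol. The count for this class covers 333 pairs built from 229 reactions: one reaction energy shifts by 18.8 kcal/mol and a pair's difference by 0.5 kcal/mol (median sizes); in eight pairs out of ten the difference changes by 1.1 kcal/mol at most; a lower member can be named in electronic energy in 217 pairs: in free energy the same member is lower in 201, the other in none, and the call is too close in 16; this pair was itself counted. Given a further pair from this class, no correction is applied: the difference in electronic energy is taken over in free energy, and eight times out of ten that misses by 1.1 kcal/mol or less; of the 217 ranked pairs the ranking survives in 201; the 0.5 kcal/mol of a difference compares with 18.8 kcal/mol for a reaction energy on its own: at least double; whether the harmonic treatment is right in itself, these counts do not say. Carried over unchanged, this pair's difference would be off by 0.3 kcal/mol, within the 1.1 kcal/mol allowed; the 2-chlorophenyl member stays the lower member, in electronic energy and in free energy.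

How often such an estimate holds was counted on some computed cases of the class; for further cases it may hold less often.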